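Notes on one change, for later. Read the drawings first: `O=C1CC[N+:5](=[CH2:1])[N-:4]1.FC(F)(F)c1ccc([C:9]#[CH:8])cc1>>O=C1CC[N:5]2[CH2:1][C:9](c3ccc(C(F)(F)F)cc3)=[CH:8][N:4]12` for the 4-(trifluoromethyl)phenyl member and `O=C1CC[N+:5](=[CH2:1])[N-:4]1.COB(OC)[C:9]#[CH:8]>>COB(OC)[C:9]1=[CH:8][N:4]2C(=O)CC[N:5]2[CH2:1]1` for the dimethoxyboryl member. Both start from the same ring, `[CH2:1]=[N+:5]1CCC(=O)[N-:4]1`. In it N4 sits next to the carbonyl group and carries the formal minus charge, while N5 carries the formal plus charge and holds the methylene end C1 by a double bond. The other partner is a terminal alkyne, `[CH:8]#[C:9]c1ccc(C(F)(F)F)cc1` or `[CH:8]#[C:9]B(OC)OC`: C8 bears a hydrogen and C9 bears the group that varies. That group is the whole change. It sits directly on C9, an atom that gains a bond. As drawn, C1-C9 forms and N4-C8 forms. C1-N5 drops to a single bond, and the triple bond C9-C8 ends up double. The product as drawn holds two five-membered rings that share the nitrogen-nitrogen bond.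

The forecaster reasoned that the barrier would be controlled by how well the group lowers the alkyne's empty orbital and stabilizes negative charge on C9. The forecaster expected the aryl ring to pull electron density from the alkyne and to stabilize that charge. It thought the ring would have to twist and partly lose conjugation at C9, which it mistakenly took to be pyramidalizing; this alkyne carbon instead bends from linear toward trigonal planar. The forecaster pictured the empty p orbital on boron in direct conjugation with the alkyne. That orbital should be a much stronger acceptor than the substituted benzene ring, even with two alkoxy groups donating into boron. Charge on C9 should spread onto boron, and the boron should stay conjugated with the new double bond along the whole path. The forecaster concluded that the dimethoxyboryl member would have the lower barrier, and it judged that the gap would be noticeable.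

What follows is electronic energy at ωB97M-V/def2-TZVP on geometries from B3LYP-D3(BJ)/def2-SVP in the gas phase wherever nothing else is named, with each barrier counted from the separated molecules. On the order of the two members, the blind forecast that the dimethoxyboryl member would have the lower barrier holds: the barrier in electronic energy above the separated molecules at ωB97M-V/def2-TZVP//B3LYP-D3(BJ)/def2-SVP in the gas phase for the 4-(trifluoromethyl)phenyl member, 9.8 kcal/mol, is higher than that for the dimethoxyboryl member, 6.5 kcal/mol. The blind forecast of 3.0 kcal/mol for the gap by which the dimethoxyboryl member would lie below the other, both barriers taken in electronic energy above the separated molecules at ωB97M-V/def2-TZVP//B3LYP-D3(BJ)/def2-SVP in the gas phase, came out 0.3 kcal/mol too small, which counts as a hit. Between the two members, then, the barrier in electronic energy above the separated molecules at ωB97M-V/def2-TZVP//B3LYP-D3(BJ)/def2-SVP in the gas phase of the dimethoxyboryl member lies 3.3 kcal/mol below that of the 4-(trifluoromethyl)phenyl member.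

Now the transition states. The varied group stands on C9. The bonds to ask about are C1-C9, then N4-C8. By bond order is meant the Wiberg bond order in the IAO basis, at B3LYP-D3(BJ)/def2-SVP. At the transition state of the 4-(trifluoromethyl)phenyl member, N4-C8 and C1-C9 are about equally far along, and N4-C8 and C1-C9 are about equally far along at the transition state of the dimethoxyboryl member. Set side by side, the two members are about the same in the mean share of their change in bond order that the two forming bonds have made, the share of its change in bond order that C1-C9 has made, the share of its change in bond order that N4-C8 has made and the synchronicity, all at the transition state. On the place of the saddle point along the path, the transition state is early in both members.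

Then the end of the path, the two bicyclic products. There, the reaction energy in electronic energy between the separate, relaxed molecules of the two sides at ωB97M-V/def2-TZVP//B3LYP-D3(BJ)/def2-SVP in the gas phase for the dimethoxyboryl member, -56.3 kcal/mol, is higher than that for the 4-(trifluoromethyl)phenyl member, -59.7 kcal/mol. Second pair of barriers to keep: the barrier in electronic energy above the separated molecules at B3LYP-D3(BJ)/def2-SVP in the gas phase for the dimethoxyboryl member, 2.8 kcal/mol, is lower than that for the 4-(trifluoromethyl)phenyl member, 6.0 kcal/mol.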